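Which bonds have to break, and which have to be made, in `C[C@@]1(C=O)C[C@H:3]2[CH:9]=[CH:7][C@@H:8]1[N:5]=[N:6]2>>C[C@@]1(C=O)C[CH:3]=[CH:9][CH:7]=[CH:8]1.[N:6]#[N:5]`? C3-N6 and N5-C8 break.

The step drawn here, read from left to right, is a retro-Diels-Alder loss of dinitrogen from the bridged adduct of an azine and an alkene or allene.

What is the reactant? `C[C@@]1(C=O)C[C@H:3]2[CH:9]=[CH:7][C@@H:8]1[N:5]=[N:6]2` is a bicyclic molecule with two bridgehead carbons, C3 and C8. Three bridges of two atoms each join them: N5 and N6 with a double bond between them, C9 and C7 with a double bond between them, and a saturated bridge of two carbons. Any two of these bridges, with the bridgeheads, close a six-membered ring.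

What stands on the product side? There are two molecules: `C[C@]1(C=O)C=CC=CC1`, a cyclohexadiene whose ring holds six carbons, and dinitrogen, `N#N`.

What becomes of the carbon ring? C3-C9 rises to a double bond. C8-C7 rises to a double bond. C7-C9 drops to a single bond.

And the two nitrogens? N6-N5 rises to a triple bond, and this pair of atoms leaves the ring as a molecule of its own.

Is a bond made between atoms that were apart? The drawing has none: every pair of atoms bonded on the product side is already bonded in the reactant.

What sits at the reacting atoms? C3 and C8 each carry one hydrogen. The saturated bridge ends at C3 in a methylene carbon, and at C8 in a quaternary carbon that bears a methyl group and a formyl group.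

In this class one molecule becomes two; geometries, harmonic frequencies and energies are all computed at B3LYP-D3(BJ)/def2-SVP in the gas phase; for both reaction energies the reactant side's energy is taken off the product side's: a difference between the separate, relaxed molecules of the two sides.

In electronic energy the reaction energy is -35.1 kcal/mol, with zero-point energy -39.2 kcal/mol: this step's correction comes to -4.1 kcal/mol.

Zero-point energy is what vibrations hold even at absolute zero; one molecule ends as two, so some vibrations have turned into free motion, and the product side holds less zero-point energy.

Across all classes, over 8,144 computed steps in which one molecule becomes two (none larger than 24 non-hydrogen atoms), around a median of -3.8 kcal/mol, four in five of the corrections lie from -5.0 kcal/mol to -2.4 kcal/mol; for a step whose class is not counted, that gives: electronic reaction energy less 3.8 kcal/mol, margin 1.4 kcal/mol.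

Narrowed to this class (538 counted steps) the median correction is -4.1 kcal/mol and four in five fall between -4.4 kcal/mol and -3.8 kcal/mol; the step told here stands inside that range.

Knowing the class sharpens the estimate: take 4.1 kcal/mol off the electronic reaction energy of a further step to reach the one with zero-point energy, margin 0.3 kcal/mol (how far that range reaches from its median); neither margin says how accurate a reaction energy is at this level: each measures the spread of the correction.

For this step the count of molecules alone leads to -38.9 kcal/mol, the calculation to -39.2 kcal/mol: a gap of 0.3 kcal/mol, inside the count's margin of 1.4 kcal/mol.

With the class's median, -35.1 kcal/mol less 4.1 kcal/mol, the estimate for this step, -39.2 kcal/mol, meets the computed value to the tenth; of the two the class's rule lands nearer.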